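What has to be made and broken, bond by bond, between the labelled atoms of `C/[N:2]=[C:6](\N)[CH:1]=[C:5](C)C>>C[N:2]1[C:5](C)(C)[CH:1]=[C:6]1N`, and what barrier does the step carry? A class means here the same pattern of bonds that form, break or change their order, between the same elements; its members are steps of two public data sets, computed anew. The one bond to be made is C5-N2, and no bond has to be broken outright. The other three bonds change their order: C5-C1 drops to a single bond, C6-N2 drops to a single bond, and C6-C1 rises to a double bond. The reactant is one open-chain molecule, and these bonds all lie along its chain of four atoms, N2, C6, C1 and C5, where the double bonds C6-N2 and C5-C1 stand on either side of the single bond C6-C1. N2, the imine nitrogen, bears a methyl group. C6 bears an amino group and stands between two nitrogen atoms. C1 bears one hydrogen. C5, at the other end of the chain, bears two methyl groups. No atom leaves or arrives and no hydrogen shifts, so reactant and product are isomers. The step is a ring closure within one molecule: the new bond C5-N2 joins the two ends of the chain. At the saddle point the reacting atoms form a ring of four atoms, N2, C6, C1 and C5. The product holds a new four-membered ring, and its one double bond, C6-C1, lies in that ring. In it N2 bears its methyl group and single bonds to C5 and C6, C5 bears two methyl groups and single bonds to N2 and C1, and C6 keeps the amino group beside its double bond to C1. Geometries from B3LYP-D3(BJ)/def2-SVP; on them electronic energies in the gas phase, barriers from the minimum at the reactant end of the path. This step's barrier is 47.7 kcal/mol at M06-2X/def2-TZVP and 45.8 kcal/mol at ωB97M-V/def2-TZVP: it moves by -1.9 kcal/mol. For that change the class's median is -1.6 kcal/mol over 261 steps computed alike; eight of ten lie between -2.2 kcal/mol and -1.2 kcal/mol; this step lies inside that span. For a next step of this class computed alike: add the class's median to the barrier at M06-2X/def2-TZVP and allow for 0.6 kcal/mol: in eight of ten or more of these steps the sum lay that near the barrier at ωB97M-V/def2-TZVP. On this step itself 47.7 kcal/mol with the median added gives 46.1 kcal/mol, 0.3 kcal/mol from the 45.8 kcal/mol at ωB97M-V/def2-TZVP: within that allowance; taken as it is, the barrier at M06-2X/def2-TZVP misses that at ωB97M-V/def2-TZVP by 1.9 kcal/mol; this step is itself among the 261 steps counted.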